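Here is the reaction as drawn, `O=c1o[cH:4][c:6](-c2ccccc2)[cH:5][cH:9]1.C[C:1]#[CH:8]>>C[C:1]1=[CH:8][C@@H:4]2OC(=O)[C@H:9]1[CH:5]=[C:6]2c1ccccc1`, and you begin with the groups on and next to the atoms that react. The step drawn here, read from left to right, is a Diels-Alder reaction of a 2-pyrone with an alkyne. Take the pyrone, `O=c1o[cH:4][c:6](-c2ccccc2)[cH:5][cH:9]1`, a six-membered ring of five carbons and one oxygen. What sits at the two ends that meet the alkyne? C4 bears one hydrogen and is bonded to the ring oxygen. C9 bears one hydrogen and is bonded to the carbonyl carbon of the cyclic ester group. Between them lie C6 and C5: C6 is bonded to C4 and carries the phenyl group, and C5 bears one hydrogen and is bonded to C9. And the alkyne, `C[C:1]#[CH:8]`? Its triple bond joins C1, which carries the methyl group, to C8, which bears one hydrogen. Which bonds change? Two bonds form: C9-C1 joins the ring carbon beside the carbonyl carbon to the alkyne carbon with the methyl group, and C4-C8 joins the ring carbon beside the oxygen to the terminal alkyne carbon. Read the pyrone with its double bonds at C6-C4 and C9-C5. C6-C4 drops to a single bond, C9-C5 drops to a single bond, and C5-C6 rises to a double bond. In the alkyne, C1-C8 drops to a double bond. What is new in the product, `C[C:1]1=[CH:8][C@@H:4]2OC(=O)[C@H:9]1[CH:5]=[C:6]2c1ccccc1`? It holds a new ring of six carbons. The ester group remains as a bridge between C4 and C9. C4 now bears the ring oxygen, one hydrogen, C6 and C8, and C9 bears the carbonyl carbon, one hydrogen, C5 and C1. Electronic energies in the gas phase, barriers from the separated molecules; both levels on geometries from B3LYP-D3(BJ)/def2-SVP. -8.5 kcal/mol: by so much this step's barrier moves from B3LYP/def2-SVP, 26.3 kcal/mol, to B3LYP-D3(BJ)/def2-SVP, 17.8 kcal/mol. That move has a median of -9.9 kcal/mol in its class (163 steps computed alike) and runs from -11.0 kcal/mol to -8.7 kcal/mol in eight of ten: this step lies over the upper end of that span. What to allow for on a next step of this class computed alike: 1.2 kcal/mol around the barrier at B3LYP/def2-SVP with the class's median added, as in eight of ten or more of these steps. For this step the sum is 16.4 kcal/mol and the barrier at B3LYP-D3(BJ)/def2-SVP 17.8 kcal/mol: 1.4 kcal/mol apart, outside the allowance; taken as it is, the barrier at B3LYP/def2-SVP misses that at B3LYP-D3(BJ)/def2-SVP by 8.5 kcal/mol; this step is itself among the 163 steps counted.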